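`c1(O[CH2:4][C@H:8]2[C@@H:9]([N:5]([C:2]([c:6]3c(ccc(c3)C)-n3nccn3)=O)[CH2:7][CH2:1][CH2:10]2)[CH3:3])c2c(cccc2)ccn1`

Start with the rings: a piperidine whose N5 bears the carbonyl C2, which ties it to C6 of a benzene ring. That benzene ring also carries a methyl group and a triazole ring bonded through nitrogen, while an isoquinoline hangs from C8 of the piperidine through C4 and an ether oxygen.

`c1(O[CH2:4][C@H:8]2[C@@H:9]([N:5]([C:2]([c:6]3c(ccc(c3)C)-n3nccn3)=O)[CH2:7][CH2:1][CH2:10]2)[CH3:3])c2c(cccc2)ccn1`

The moving part is the ring N5-C7-C1-C10-C8-C9, and your question was how much energy its motion takes. No bond forms or breaks: this is a piperidine ring passing out of its chair. The chair is the one in which C4 on C8 is equatorial and C3 on C9 is equatorial. The two minima are a chair and a twist-boat. OrbMol v2 (a neural network potential) produced geometries and energies.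

The forecaster began at N5, which carries an amide and was taken to be nearly planar, with its bond to C2 lying in the plane of C7 and C9. That put the equatorial methyl C3 almost in the amide plane, pressing on the carbonyl oxygen or the aryl group on C6, whichever the amide rotamer presented, and the starting chair seemed already strained. A twist-boat would swing C3 pseudoaxial and out of that plane, relieving much of the clash, and the forecaster therefore placed the end point well under the usual cost for such a ring. The flattened nitrogen also seemed to trim the torsional cost around N5, which put the barrier a little under that of cyclohexane, with eclipsing mainly along C1-C10 and C10-C8. The ether arm C4 on C8 was thought to add a small penalty through its gauche contact with C3. Dispersion between the aryl group and the isoquinoline was allowed only a minor part.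

Now the calculation. Gas-phase electronic energy is meant, measured from the first minimum, if nothing else is said. The path crosses a saddle point 9.1 kcal/mol above the start in electronic energy. The path started from a single starting conformer. For the barrier in electronic energy the forecast was 9.0 kcal/mol, 0.1 kcal/mol too low. The thermal correction gives a free energy barrier of 9.1 kcal/mol at 298 K (low modes treated after Grimme). The step ends 5.3 kcal/mol above its start in electronic energy, and in free energy at 298 K the end lies at 4.8 kcal/mol against the start. The guess for the end minus the start in electronic energy, 3.5 kcal/mol, proved 1.8 kcal/mol too low. The end keeps a return barrier of 3.8 kcal/mol in electronic energy. The potential was built to copy ωB97M-V in def2-TZVPD. The tilt about C2-N5, counted from flat, measures about 0° in the transition state. In the chair the total of the bond angles around N5 is about 350°, at the saddle point 349°, in the twist-boat about 355°. The total pucker of the ring is 0.60 Å in the chair, 0.63 Å in the transition state and 0.82 Å in the twist-boat. The other chair lies beyond this step and was not computed.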